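What does it cost to put a fourth carbon on this nitrogen? I write the step down: `c1(C[N:9](Cc2cc3c([nH]2)cccc3)C)ccccc1.[CH3:3][Cl:8]>>C[N+:9](Cc1cc2ccccc2[nH]1)(Cc1ccccc1)[CH3:3].[Cl-:8]`. What happens here is a substitution of halide by a tertiary amine.

Now I read the drawing. The substrate has N9 as its amine nitrogen. N9 carries three carbon groups: a methyl, a benzyl and a methylene joined to an indole ring. The indole nitrogen carries a hydrogen, and its bonds stay as drawn on both sides of the arrow. The chloromethane is simple: C3 holds three hydrogens and Cl8. One bond forms, N9-C3. One bond breaks, C3-Cl8. On the right of the arrow, N9 bears a formal positive charge and Cl8 stands alone as chloride. The groups beside the reacting atoms all sit on N9; C3 brings only hydrogens.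

That gives me my questions. How long are the two bonds at the saddle point? How straight is the line through the three reacting atoms? How much bonding does each bond carry there? Which partner gives up charge? I take them one by one.

Lengths come now. For comparison I note C3-Cl8 measuring 1.79 Å at the reactant end of the path, and N9-C3 measuring 1.49 Å at the product end. The saddle point itself has N9-C3 at 1.96 Å and C3-Cl8 at 2.30 Å in the transition state.

Next, the line. The optimised structure has an angle N9-C3-Cl8 of 169° at the transition state.

Now the bonding. I fix my terms: bond orders (Wiberg) and charges stem from GFN2-xTB. I get N9-C3 with a bond order of 0.41 at the transition state and C3-Cl8 with a bond order of 0.51.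

Which partner gives up charge? The substrate has given up charge at the saddle point, and the chloromethane has taken up charge at the transition state.

That leaves my opening question, the cost. The neural network potential OrbMol v2 yielded both energies and geometries. Before the number, a convention: counting starts at the separate molecules, in gas-phase free energy (298 K and 1 atm, low modes treated after Grimme), unless said otherwise. The price of this step is a barrier of 43.1 kcal/mol. The path was followed from one starting conformer. The potential imitates ωB97M-V in def2-TZVPD.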